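Which groups sit on the reacting atoms? The reaction as drawn is `C[SiH:8](C)[C:3](c1ccoc1)=[O:4]>>C[SiH:8](C)[O:4][C:3]c1ccoc1`. As drawn, from left to right, this step is a 1,2-shift of silicon from carbon to oxygen in an acylsilane.

What does the reactant carry at those atoms? C3 is a carbonyl carbon with three neighbours: O4 through a double bond, Si8, and a carbon of a furan ring. Si8 bears two methyl groups and one hydrogen besides C3. The furan ring has five members, one of them oxygen. Its link to the carbonyl carbon runs through a ring carbon that has no bond to the ring oxygen.

Which bonds change? Si8-C3 breaks. Si8-O4 forms. C3-O4 drops to a single bond.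

What is new in the product, `C[SiH:8](C)[O:4][C:3]c1ccoc1`? O4 now bears both C3 and Si8, and Si8 keeps its methyl groups and hydrogen on an oxygen link. C3 is left with two neighbours, O4 and the ring carbon, and is drawn as a carbene carbon with no hydrogen.

Counted from the reactant at its lowest located minimum: electronic energies, gas phase, geometries from B3LYP-D3(BJ)/def2-SVP throughout. -6.9 kcal/mol: by so much this step's barrier moves from B3LYP-D3(BJ)/def2-SVP, 37.3 kcal/mol, to ωB97M-V/def2-TZVP, 30.4 kcal/mol. For that change the class's median is -7.0 kcal/mol over 87 steps computed alike; eight of ten lie between -7.7 kcal/mol and -6.7 kcal/mol; this step lies inside that span. Take the barrier at B3LYP-D3(BJ)/def2-SVP of a next step computed alike and add the median of its class; the barrier at ωB97M-V/def2-TZVP should lie within 0.7 kcal/mol of that: the sum lay that near in eight of ten or more of the steps counted. If nothing is added, this step's barrier at B3LYP-D3(BJ)/def2-SVP is 6.9 kcal/mol off the one at ωB97M-V/def2-TZVP; adding the median gives 30.3 kcal/mol and leaves 0.1 kcal/mol: within the allowance. This step does not belong to the 87 steps counted.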